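`C[O:3][C:8][CH2:4]c1cccc(C(F)(F)F)c1`

The bonds to be made and broken, H4-C8 and H4-C4, can be read from the labelled reaction `C[O:3][C:8][CH2:4]c1cccc(C(F)(F)F)c1>>C[O:3]/[CH:8]=[CH:4]\c1cccc(C(F)(F)F)c1`. As drawn, from left to right, this step is a 1,2-shift of hydrogen in a singlet carbene. The reactant is a neutral molecule in which C8 is the carbene carbon: it is bonded to two atoms, O3 and C4, and carries no hydrogen. O3 is the oxygen of a methoxy group, with a methyl group as its other neighbour, and that oxygen is attached directly to C8. C4 is a methylene carbon that links C8 to a six-membered benzene ring. It bears two hydrogens: the named H4 and a second hydrogen that remains on C4 in the product. The ring carries a trifluoromethyl group meta to C4, and no bond of that group or of the ring appears among the bonds that change. C4 and C8 are directly bonded, so H4 begins on the neighbour of the atom that receives it. Reactant and product are isomers: one molecule enters, one leaves, and no second partner takes part. In the product H4-C8 is the new bond, H4-C4 is lost, and C4-C8 rises to a double bond. C8 now bears the former H4, and C4 bears its remaining hydrogen and the ring. As drawn, the methoxy group and the ring stand on the same side of the new double bond, the Z arrangement of an enol ether. Gas phase, electronic energies, barriers from the reactant at its lowest located minimum; the geometries come from B3LYP-D3(BJ)/def2-SVP. Between B3LYP-D3(BJ)/def2-SVP and ωB97M-V/def2-TZVP this step's barrier moves by +1.9 kcal/mol: from 23.2 kcal/mol to 25.1 kcal/mol. Of its class 117 steps are computed alike: for them that move has a median of +0.8 kcal/mol, and eight of ten lie between -0.7 kcal/mol and +2.2 kcal/mol: this step lies inside that span. For a next step of this class computed alike: add the class's median to the barrier at B3LYP-D3(BJ)/def2-SVP and allow for 1.5 kcal/mol: in eight of ten or more of these steps the sum lay that near the barrier at ωB97M-V/def2-TZVP. This step's own sum, 24.0 kcal/mol, misses its barrier at ωB97M-V/def2-TZVP by 1.1 kcal/mol: within the allowance; without the median added the miss is 1.9 kcal/mol; this step is itself among the 117 steps counted.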